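The reacting atoms in `FC(F)C[C:1]#[CH:4].C[BH:9]C>>C[B:9](C)/[CH:4]=[CH:1]/CC(F)F` each come with their own groups: C1 bears a two-carbon chain whose outer carbon holds both fluorines, C4 bears one hydrogen at the end of the triple bond, and B9 bears two methyl groups alongside H9. As drawn, from left to right, this step is a hydroboration of an alkyne by a free monomeric borane, boron and hydrogen adding to one side over four centres. The left side has two molecules: the terminal alkyne `[CH:4]#[C:1]CC(F)F`, whose triple bond is C4-C1, and dimethylborane `C[BH:9]C`, whose boron holds three single bonds. The right side has one molecule, the alkenylborane `C[B:9](C)/[CH:4]=[CH:1]/CC(F)F`. Two bonds are new there: C4-B9 joins boron to the end carbon of the former alkyne, and C1-H9 puts the hydrogen on the carbon that bears the chain. One bond is gone: B9-H9, the link between boron and that hydrogen. C4-C1 drops to a double bond. Across it, boron on C4 and the chain on C1 are drawn on opposite sides, with H9 on the same side as boron. In this class two molecules become one; energies, geometries and harmonic frequencies alike come from B3LYP-D3(BJ)/def2-SVP, gas phase; for both reaction energies the reactant side's energy is taken off the product side's: a difference between the separate, relaxed molecules of the two sides; 298.15 K, every species an ideal gas at 1 atm. This step's reaction energy: -55.1 kcal/mol in electronic energy, -40.0 kcal/mol in free energy; the correction is +15.1 kcal/mol. Two molecules end as one, so free motion has turned into vibration: the entropy term alone comes to +11.2 kcal/mol; the remaining +3.9 kcal/mol of the correction comes from zero-point energy and thermal enthalpy. Taking every class together, over 22,021 computed steps in which two molecules become one, none larger than 28 non-hydrogen atoms, +18.1 kcal/mol is the median correction, and from +16.1 kcal/mol to +19.7 kcal/mol lie four in five; without a class to go by, the estimate is the electronic reaction energy plus 18.1 kcal/mol, give or take 2.0 kcal/mol. That margin comes from the classes counted, most of them cycloadditions, and does not hold for every class: many steps that join two molecules add only about 15 kcal/mol. For the 104 steps counted in this class alone the correction has a median of +15.4 kcal/mol and spans +13.8 kcal/mol to +16.6 kcal/mol in four cases of five; this step's own correction lies inside that range. Knowing the class sharpens the estimate: add 15.4 kcal/mol to the electronic reaction energy of a further step to reach the one in free energy, margin 1.6 kcal/mol (how far that range reaches from its median); the two margins come from how far the corrections scatter; the error of the level itself is in neither. The coarser rule, worked on this step, gives -37.0 kcal/mol where the calculation has -40.0 kcal/mol: 3.0 kcal/mol apart, outside the coarser rule's margin of 2.0 kcal/mol. The class's rule, worked likewise: -55.1 kcal/mol plus 15.4 kcal/mol gives -39.7 kcal/mol, 0.3 kcal/mol from the computed -40.0 kcal/mol, inside the class's margin of 1.6 kcal/mol; of the two the class's rule lands nearer.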